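At the reactant end of the path the two partners are still separate molecules, the nitrile sulfide `CC#[N+][S-]` and the alkene `COC1=CCCCC1=O`. The step is drawn as `C[C:9]#[N+:5][S-:2].CO[C:3]1=[CH:8]CCCC1=O>>CO[C@@:3]12C(=O)CCC[C@@H:8]1[C:9](C)=[N:5][S:2]2`. In the nitrile sulfide, C9 carries the methyl group and is joined by a triple bond to N5, which bears the formal positive charge, while S2 bears the formal negative charge. The alkene is a ketone built on a six-membered ring. Its carbon-carbon double bond joins C3, which carries the methoxy group and is attached to the ketone carbon, to C8, which carries one hydrogen. The labels show which ends pair up: C9 with C8, and S2 with C3. Two bonds must form, C9-C8 and S2-C3. C8-C3 drops to a single bond, and C9-N5, drawn as a triple bond in the reactant, is drawn as a double bond in the product. There C3 bears the methoxy oxygen, the ketone carbon, C8 and S2, and the methyl group remains on C9. The drawn product holds a five-membered ring fused to a six-membered ring. The step drawn here, read from left to right, is a 1,3-dipolar cycloaddition of a nitrile sulfide to an alkene. For the bonds along the path, bond orders are Wiberg bond orders in the IAO basis. Where does the transition state lie? The transition state lies at 19% of the stretch of the path in which the bonds change. Judged by how far the bond changes have come, the transition state is early. Energies come next: energies are given in electronic energy at B3LYP-D3(BJ)/def2-SVP in the gas phase, unless something else is named, and a barrier is counted from the complex of the two partners. How high is the transition state? The climb comes out as an 8.2 kcal/mol barrier in electronic energy above the complex of the two partners at B3LYP-D3(BJ)/def2-SVP in the gas phase. Beside it stands a 12.5 kcal/mol barrier in electronic energy above the complex of the two partners at ωB97M-V/def2-TZVP//B3LYP-D3(BJ)/def2-SVP in the gas phase. In how many stages do the bonds change? Along the path the bonds change in one stage. And do C9-C8 and S2-C3 change together or one after the other? Along the path S2-C3 lags behind C9-C8. Where does each new bond reach the midpoint of its change? C9-C8 reaches half of its change at 29% of the stretch of the path in which the bonds change, and S2-C3 reaches half of its change at 63% of that stretch. The atoms to watch are C9, C8, S2 and C3: at 49% of the stretch of the path in which the bonds change the electronic energy at B3LYP-D3(BJ)/def2-SVP in the gas phase is 5.9 kcal/mol below the complex of the two partners, with C9-C8 at 1.65 Å (bond order 0.84), S2-C3 at 2.82 Å (0.34). Attention then turns to S2 and C3: at 97% of that stretch the energy is -25.8 kcal/mol, with C9-C8 at 1.53 Å (bond order 0.96), S2-C3 at 2.07 Å (0.76). The point at 97% of that stretch is not the path's end: its energy stands 3.2 kcal/mol above the minimum at the product end of the path. The step has a reaction energy in electronic energy between the minima at the two ends of the path at B3LYP-D3(BJ)/def2-SVP in the gas phase that comes to -29.0 kcal/mol. For steps of this kind the more reliable ωB97M-V/def2-TZVP puts the reaction energy about 10 kcal/mol lower than B3LYP-D3(BJ)/def2-SVP does, which would make it about -39 kcal/mol for this step.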